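Exam question: for the pair `C=C[O-:5]` and `COC(=O)CN1C(=O)[CH:2]=[CH:8][C:6]1=O`, trace the reaction from the structures to its barrier and its reaction energy.

O5 carries the negative charge of the anion and sits on a vinyl group. The second partner is a five-membered ring with one nitrogen and four carbons. C2 and C8 are its two hydrogen-bearing carbons, joined to each other by the drawn double bond. C2 has an unlabelled carbonyl carbon as its other ring neighbour, and C8 has C6, the second carbonyl carbon. Both carbonyl carbons are bonded to the ring nitrogen, which carries a methylene group attached to a methyl ester group.

The reaction as drawn is `C=C[O-:5].COC(=O)CN1C(=O)[CH:2]=[CH:8][C:6]1=O>>C=C[O:5][C@H:2]1C(=O)N(CC(=O)OC)[C:6]([O-])=[CH:8]1`. As drawn, from left to right, this step is a conjugate addition to an unsaturated carbonyl compound.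

One bond forms, O5-C2. C2-C8 drops to a single bond, C8-C6 rises to a double bond and the bond from C6 to its oxygen drops to a single bond. On the right-hand side C2 bears O5, one hydrogen, the unlabelled carbonyl carbon and C8. C8 keeps its hydrogen, and C6 has the ring nitrogen, C8 and a negatively charged oxygen as its neighbours. The unlabelled carbonyl group is drawn alike on both sides. The ring keeps its five atoms, and the vinyl group and the ester side chain are also drawn alike on both sides.

Energies are given in electronic energy at B3LYP-D3(BJ)/ma-def2-SVP (with p functions on hydrogen) in a conductor-like polarizable continuum model of dimethyl sulfoxide, unless something else is named, and a barrier is counted from the complex of the two partners; the geometries were optimised in that medium too. The bond orders are of Wiberg's kind, in the IAO basis. The path has a single stage.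

The atoms to look at along the path are O5 and C2. At 24% of the stretch of the path in which the bonds change the electronic energy at B3LYP-D3(BJ)/ma-def2-SVP (with p functions on hydrogen) in a conductor-like polarizable continuum model of dimethyl sulfoxide is 2.4 kcal/mol above the complex of the two partners, with O5-C2 at 2.18 Å (bond order 0.20).

And where on the path does the change in O5-C2 reach its midpoint? O5-C2 is half changed at 54% of the stretch of the path in which the bonds change. Where does the transition state lie? The transition state lies at 55% of that stretch. How far has the bond change come there? Judged by how far the bond change has come at the transition state, 51% (under 40% early, over 60% late), the transition state is central; the per cent of the stretch says where it lies on the way, which is another measure. How high is the barrier? The transition state carries a barrier in electronic energy above the complex of the two partners at B3LYP-D3(BJ)/ma-def2-SVP (with p functions on hydrogen) in a conductor-like polarizable continuum model of dimethyl sulfoxide that comes to 5.0 kcal/mol. Beside it stands a barrier in electronic energy above the complex of the two partners at ωB97M-V/def2-TZVP//B3LYP-D3(BJ)/ma-def2-SVP (with p functions on hydrogen) in a conductor-like polarizable continuum model of dimethyl sulfoxide that comes to 4.4 kcal/mol.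

Past the transition state, the atoms to look at are again O5 and C2. At 98% of the stretch of the path in which the bonds change the electronic energy at B3LYP-D3(BJ)/ma-def2-SVP (with p functions on hydrogen) in a conductor-like polarizable continuum model of dimethyl sulfoxide is 1.2 kcal/mol above the complex of the two partners, with O5-C2 at 1.50 Å (bond order 0.82). For the step as a whole, the calculation gives a reaction energy of -0.4 kcal/mol in electronic energy between the minima at the two ends of the path at B3LYP-D3(BJ)/ma-def2-SVP (with p functions on hydrogen) in a conductor-like polarizable continuum model of dimethyl sulfoxide.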